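`CCC[S:7][O:1][CH2:9][C:2]#[C:3]C(=O)OC`

You have two bonds to deal with here: C3-S7 has to be made, and C9-O1 has to be broken. This is the reaction they belong to: `CCC[S:7][O:1][CH2:9][C:2]#[C:3]C(=O)OC>>CCC[S@@:7](=[O:1])[C:3](C(=O)OC)=[C:2]=[CH2:9]`. The step drawn here, read from left to right, is a [2,3]-sigmatropic rearrangement of a propargylic sulfenate to an allenyl sulfoxide.

What is the starting molecule? Read it from the left. A propyl chain ends on S7, the sulfur, and S7 has one further neighbour, O1, through a single bond. O1 is bonded to C9, a methylene carbon with two hydrogens. C9 is joined to C2, and C2 is tied to C3 by a triple bond. C3 carries the methyl ester group, attached through the carbonyl carbon of that group. You are looking at an open chain of five reacting atoms, S7, O1, C9, C2 and C3, with S7 at one end and C3 at the other.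

Where does the new bond go? C3-S7 forms between those two ends. At the saddle point, the five reacting atoms form a ring of five atoms. C9-O1 breaks, and O1 stays on the sulfur. What becomes of the other three bonds? O1-S7 rises to a double bond, C2-C9 rises to a double bond, and C3-C2 goes from triple to double.

What is new in the product? S7 now bears O1 as a doubly bonded oxygen, and C3 in place of the single bond to oxygen alone, and it is drawn with a defined configuration. C2 stands between two double bonds, to C3 and to C9. No hydrogen changes its place, and the propyl chain and the ester group keep their own bonds.

Both barriers count from the reactant at its lowest located minimum, at B3LYP-D3(BJ)/def2-SVP in the gas phase, with geometries and harmonic frequencies of that level; in this class one molecule passes through the saddle point. The energy that vibrations keep at absolute zero, the zero-point energy, differs between starting point and saddle point: that difference is added. A correction of -1.3 kcal/mol leads from 16.9 kcal/mol in electronic energy to 15.6 kcal/mol with zero-point energy. Four in five of 66 counted reactions of the class show a correction from -1.8 kcal/mol to -1.3 kcal/mol, median -1.5 kcal/mol. What to try on a further reaction of the class: take off 1.5 kcal/mol, allow a margin of 0.3 kcal/mol; at least four cases in five stayed inside that. Here: 15.4 kcal/mol with the median correction, 15.6 kcal/mol by the calculation: 0.2 kcal/mol apart, inside the margin.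

How often such an estimate holds was counted on some computed cases of the class; for further cases it may hold less often.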